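`CCOC(=O)N1CC[C:7](=[O+:6][O-:3])[CH2:4]C1`

Two bonds have to be made or broken, H4-O3 and H4-C4, in this reaction: `CCOC(=O)N1CC[C:7](=[O+:6][O-:3])[CH2:4]C1>>CCOC(=O)N1CC[C:7]([O:6][OH:3])=[CH:4]C1`. As drawn, from left to right, this step is a 1,4-shift of a hydrogen from the syn alkyl group of a carbonyl oxide to its end oxygen. The reactant is a six-membered nitrogen ring, a piperidine, and its nitrogen carries an ethoxycarbonyl group. Across the ring from that nitrogen stands C7, which bears the carbonyl oxide. C7 has a double bond to O6, O6 carries a formal positive charge, and O6 is singly bonded to O3, which carries a formal negative charge. C4 is a ring methylene next to C7, with H4 as one of its two hydrogens, and its other ring neighbour is a methylene attached to the nitrogen. The H4-C4 bond breaks and the H4-O3 bond forms. C4-C7 rises to a double bond, and C7-O6 drops to a single bond. New in the product is a ring double bond between C4 and C7: C4 now bears one hydrogen, and C7 bears a hydroperoxy group made up of O6, O3 and H4, with both formal charges gone. In this class one molecule passes through the saddle point; level, geometries and harmonic frequencies: B3LYP-D3(BJ)/def2-SVP, gas phase; both barriers count from the reactant at its lowest located minimum. The zero-point energy is the vibrational energy left at absolute zero; the saddle point's share less the starting point's is added to the electronic barrier. On this step a correction of -2.8 kcal/mol links the electronic barrier, 15.8 kcal/mol, to the barrier with zero-point energy, 13.0 kcal/mol. In the 63 steps counted for this class the median correction is -2.7 kcal/mol, four in five from -3.1 kcal/mol to -2.4 kcal/mol; this step's correction lies inside that range. The electronic barrier of a further step, lowered by 2.7 kcal/mol, estimates the barrier with zero-point energy; the margin, 0.4 kcal/mol, was enough for at least four in five counted steps. Here: 13.1 kcal/mol with the median correction, 13.0 kcal/mol by the calculation: 0.1 kcal/mol apart, inside the margin.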